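`CC(O)[NH:7][C:9](=O)[CH:5]=O`

C5-H7 has to be made, and N7-H7 and C9-C5 have to be broken, all in `CC(O)[NH:7][C:9](=O)[CH:5]=O>>CC(O)[N:7]=[C:9]=O.O=[CH2:5]`. Its class: steps of two public data sets, computed anew, in which bonds between the same elements form, break and change their order in the same pattern. The starting material is a secondary amide with an aldehyde group attached directly to its carbonyl carbon. N7 is the amide nitrogen. It bears H7, the carbonyl carbon C9 and a two-carbon side chain, and the side-chain carbon next to N7 carries a methyl group and a hydroxyl group. C9 carries its carbonyl oxygen, N7 and the aldehyde carbon C5. C5 carries its own hydrogen and its own doubly bonded oxygen, and it is tied to the rest of the molecule through C9 alone. The side chain and the two oxygens of the starting material stand outside the list of bonds that change. One molecule goes in and two come out. H7 passes from N7 to C5 in the same step in which C9-C5 breaks. At the saddle point the reacting atoms N7, H7, C5 and C9 form a ring of four atoms. N7-C9 rises to a double bond, so C9 ends up with double bonds to N7 and to its oxygen: an isocyanate, with the side chain as the one substituent on N7. C5 is now the carbon of formaldehyde, bearing the former H7, its original hydrogen and its oxygen. Both barriers are electronic energies in the gas phase, counted from the minimum at the reactant end of the path, on geometries from B3LYP-D3(BJ)/def2-SVP. 0.0 kcal/mol: by so much this step's barrier moves from M06-2X/def2-TZVP, 93.3 kcal/mol, to ωB97M-V/def2-TZVP, 93.3 kcal/mol. For that change the class's median is -0.5 kcal/mol over 175 steps computed alike; eight of ten lie between -2.0 kcal/mol and +0.7 kcal/mol; this step lies inside that span. The class's median move, -0.5 kcal/mol, is small: what counts on a next step of this class computed alike is the allowance: the barrier at M06-2X/def2-TZVP with the median added came within 1.5 kcal/mol of the barrier at ωB97M-V/def2-TZVP in eight of ten or more of these steps. This step's own sum, 92.8 kcal/mol, misses its barrier at ωB97M-V/def2-TZVP by 0.5 kcal/mol: within the allowance; with nothing added the two barriers lie 0.0 kcal/mol apart; this step is one of the 175 steps counted.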